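Here is the problem as it is set. Take the step `C[C:1](C)=[C:9](C)[CH:5](O)[O:7]O>>C[C:1](C)([O:7]O)/[C:9](C)=[CH:5]/O`, in which a hydroperoxy group changes its place on a three-carbon frame. How high is the barrier, and how long are C1-O7 and C5-O7 at the transition state? The convention for the answer is this: unless something else is named, an energy here is an electronic energy at B3LYP-D3/TZVP in the gas phase, and a barrier is counted from the reactant as the data set optimised it on its own. The RGD1 data set reports no path followed from this saddle point at a DFT level; it assigned the saddle point to this reaction with a trained classifier; the energies, at B3LYP-D3/TZVP, are the set's own, and the bond orders and charges are ours, at B3LYP-D3(BJ)/def2-SVP on the set's geometries.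

Now look at the structures with me. In the reactant `C[C:1](C)=[C:9](C)[CH:5](O)[O:7]O`, O7 is bonded to C5, the carbon that also bears a hydroxy group and one hydrogen. C5 is bonded to C9, which bears a methyl group, and C9 is double-bonded to C1, which bears two methyl groups. In the product `C[C:1](C)([O:7]O)/[C:9](C)=[CH:5]/O`, O7 is bonded to C1, and the double bond stands between C9 and C5. Which bonds change, then? C1-O7 forms. C5-O7 breaks. C9-C1 drops to a single bond. C5-C9 rises to a double bond. The oxygen-oxygen bond of the hydroperoxy group is drawn the same on both sides. Count the reacting atoms, C1, C9, C5 and O7, and you have a ring of four atoms at the saddle point.

What would you guess from the drawings alone? A forecaster who saw only the structures did just that. The forecaster reasoned that a shift of this kind over three carbons is electronically disfavoured, so that the barrier should be large. It reasoned further that the hydroperoxy fragment could take negative character and the carbon frame positive character. The forecaster thought that the hydroxy group at C5 and the methyl groups at C1 and C9 would stabilise this positive character, so that the barrier should come out lower than for a bare frame. For the geometry, the forecaster expected both carbon-oxygen contacts to be stretched well beyond a single bond. It thought that C5 would give charge more readily through its hydroxy group, so that the breaking bond should be the shorter of the two.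

How high is the climb? For this case the calculation gives a 41.0 kcal/mol barrier in electronic energy at B3LYP-D3/TZVP in the gas phase (above the reactant as the data set optimised it on its own). On the barrier: the blind forecast of 37.0 kcal/mol for the barrier in electronic energy at B3LYP-D3/TZVP in the gas phase (above the reactant as the data set optimised it on its own) lies 4.0 kcal/mol under the calculated value. And the way back? The calculation gives a reverse barrier of 40.4 kcal/mol in electronic energy at B3LYP-D3/TZVP in the gas phase (above the product as the data set optimised it on its own). Between the two sides it gives a reaction energy of 0.6 kcal/mol in electronic energy at B3LYP-D3/TZVP in the gas phase (between the molecules of the two sides, each as the data set optimised it on its own).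

Where does O7 stand at the saddle point? The calculated geometry has C1-O7 at 2.22 Å and C5-O7 at 2.18 Å at the transition state. On the forming bond: the forecast of 2.15 Å for C1-O7 is 0.07 Å shorter than the calculated value and counts as a hit. On the breaking bond: the forecast of 2.05 Å for C5-O7 is 0.13 Å shorter than the calculated value and counts as a hit.

How far has each bond changed in that one picture? A word on the terms: the charges are IAO charges and the bond orders are of Wiberg's kind, in the IAO basis, at B3LYP-D3(BJ)/def2-SVP on the data set's geometries. The analysis finds a C1-O7 bond order of 0.30 at the transition state and a C5-O7 bond order of 0.31. On the share of each: C1-O7 has made 31% of its change in bond order, and C5-O7 has made 68% of its change in bond order. In the carbon frame the analysis finds a C9-C1 bond order of 1.42 and a C5-C9 bond order of 1.34. And the charge separation that was asked about? The calculation puts a charge of -0.43 e on O7, with a charge of 0.16 e on C1 and a charge of 0.19 e on C5.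

The answer: a barrier of 41.0 kcal/mol in electronic energy at B3LYP-D3/TZVP in the gas phase (above the reactant as the data set optimised it on its own); C1-O7 at 2.22 Å and C5-O7 at 2.18 Å at the transition state.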